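Start with what the drawings show. In `[CH2:3]=[C:6](OC)[O:9][CH2:5]/[CH:8]=[CH:4]/C1OCCO1` and in `[CH2:3]=[C:6](OC)[O:9][CH2:5]/[CH:8]=[CH:4]/C(C)=O`, the methylene end C3 is double-bonded to C6, which carries a methoxy group and O9. O9 leads to C5, and C5 is bonded to C8, which is double-bonded to C4. The one thing that varies is the group on C4: a dioxolanyl group in one member and an acetyl group in the other. C4 is itself a reacting atom: C3-C4 forms and O9-C5 breaks, and at the transition state the reacting atoms form a ring of six atoms, a boat.

What might a group on that atom do? From the structures one would expect the dioxolanyl group to behave as a saturated group with no pi system reaching the C8-C4 double bond. The forecaster reasoned that the acetyl carbonyl would be conjugated with that double bond, but mistook C4 for the electrophilic end, which in this enone is the β carbon, C8. From that mistaken premise, the forecaster argued that attack by C3 at C4 would let the carbonyl accept density at the transition state. The forecaster expected the conjugation in the reactant to offset part of this advantage, and it thought the advantage would remain. The forecaster concluded that the acetyl member would have the lower barrier, and that the gap would be noticeable.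

Any test of this needs a fixed convention: energies are given in electronic energy at ωB97M-V/def2-TZVP//B3LYP-D3(BJ)/def2-SVP in the gas phase, unless something else is named, and a barrier is counted from the reactant at its lowest located minimum. On the direction of the effect, the blind forecast that the acetyl member would have the lower barrier does not hold: the barrier in electronic energy above the reactant at its lowest located minimum at ωB97M-V/def2-TZVP//B3LYP-D3(BJ)/def2-SVP in the gas phase for the acetyl member, 27.6 kcal/mol, is higher than that for the 1,3-dioxolan-2-yl member, 26.5 kcal/mol. The blind forecast of 3.0 kcal/mol for the gap by which the acetyl member would lie below the other, both barriers taken in electronic energy above the reactant at its lowest located minimum at ωB97M-V/def2-TZVP//B3LYP-D3(BJ)/def2-SVP in the gas phase, came out 4.1 kcal/mol too large. Going from one member to the other, the barrier in electronic energy above the reactant at its lowest located minimum at ωB97M-V/def2-TZVP//B3LYP-D3(BJ)/def2-SVP in the gas phase of the acetyl member lies 1.1 kcal/mol above that of the 1,3-dioxolan-2-yl member.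

What has to be known next is the state of the reacting bonds at each saddle point, and that needs a scale: bond orders are Wiberg bond orders in the IAO basis, at B3LYP-D3(BJ)/def2-SVP. The varied group sits on C4. How far has C3-C4 come against O9-C5 in each member? At the transition state of the 1,3-dioxolan-2-yl member, C3-C4 is less advanced than O9-C5. At the transition state of the acetyl member, C3-C4 is less advanced than O9-C5. Do the distances and the progress of those two bonds separate the members? The two members are about the same in the C3-C4 distance, the O9-C5 distance, the mean share of their change in bond order that the two forming and breaking bonds have made and the synchronicity, all at the transition state. And where on the path do the saddle points stand? The transition state is early in both members.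

Where does the step end? In the calculation, the reaction energy in electronic energy between the separate, relaxed molecules of the two sides at ωB97M-V/def2-TZVP//B3LYP-D3(BJ)/def2-SVP in the gas phase for the 1,3-dioxolan-2-yl member, -37.7 kcal/mol, is lower than that for the acetyl member, -35.7 kcal/mol. A sceptic also asks for a second pair of barriers, and the calculation holds one, in which the barrier in electronic energy above the reactant at its lowest located minimum at B3LYP-D3(BJ)/def2-SVP in the gas phase for the acetyl member, 22.0 kcal/mol, is higher than that for the 1,3-dioxolan-2-yl member, 19.8 kcal/mol.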